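Here's the molecule for these notes: `N1([C@H](CCC[C@@H]1c1cc(F)cc(c1)F)C1(OC([N:4]2[CH2:8][CH2:6][NH:1][CH2:7][C@@H:2]2[CH3:5])=O)CC1)S(=O)(=O)c1ccc(Cl)cc1`. Start at the chlorophenyl end, where a sulfonyl group links that ring to the piperidine nitrogen. One carbon beside that nitrogen carries the difluorophenyl ring, and the carbon on its other side holds a cyclopropane, whose substituted ring carbon bears the oxygen of a carbamate. Follow the carbonyl across to N4 and you've reached the moving part, the ring C2-C7-N1-C6-C8-N4, with methyl C5 on C2 and H1 on N1. The step is a piperazine ring moving out of its chair. In the chair, C5 on C2 is axial and H1 on N1 is equatorial. The path starts from this chair, which need not be the lower one. The neural network potential OrbMol v2 produced both geometries and energies.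

Before seeing any number, the forecaster looked at N4, judged it almost flat and conjugated with the carbonyl, and reasoned that this eased torsion on that side and left the ring a bit softer than a plain saturated one. The methyl C5 was taken to sit axial to avoid the carbamate in the plane of that nitrogen, leaving only a mild contact with the axial hydrogen on C8 and the axial lone pair on N1. Leaving the chair, the forecaster argued, relieved little of this and brought eclipsing along C7-N1 and C6-C8, while the twist-boat still had to keep C5 pseudo-axial, so the methyl offered no real help. H1 seemed too small to matter, though N1 could adjust its pyramid to ease eclipsing, and the nitrogens had fewer hydrogens to eclipse. The sulfonylated piperidine and cyclopropane portion lay far off through the carbamate and was judged a passive follower, perhaps with a little dispersion contact in the gas phase. All told, the forecaster settled on a barrier a little below the classic cyclohexane value and a twist-boat clearly above the chair.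

Now the calculation. The two minima are a chair and a boat-like form. The ring's puckering amplitude is 0.57 Å in the chair, 0.63 Å at the top of the barrier and 0.74 Å in the boat-like form. The sum of the three bond angles at N1 moves from about 330° through 332° at the top of the barrier to about 335°, and the angle sum at N4 goes from about 360° in the chair to 358° at the top of the barrier and to about 360° in the boat-like form. Barriers start from the starting minimum, as gas-phase electronic energy. The path climbs to a saddle point 9.1 kcal/mol above the start. One initial conformer lies behind the barrier. The end lies 5.3 kcal/mol above the start. That leaves 3.8 kcal/mol for the reverse step. The potential approximates ωB97M-V in def2-TZVPD. Verdict time: on the barrier the forecaster gave 9.5 kcal/mol, which is 0.4 kcal/mol too high. For the end minus the start the guess was 5.0 kcal/mol, 0.3 kcal/mol too low. This is the first leg of a ring inversion; the way on to the other chair was not computed.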